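`O=c1o[cH:7][cH:3][cH:9][cH:8]1.C[Si](C)(C)O[CH:5]=[CH2:2]>>C[Si](C)(C)O[C@H:5]1[C@@H:8]2C(=O)O[C@@H:7]([CH:3]=[CH:9]2)[CH2:2]1`

`O=c1o[cH:7][cH:3][cH:9][cH:8]1.Cc1ccc([CH:5]=[CH2:2])cc1>>Cc1ccc([C@H:5]2[C@@H:8]3C(=O)O[C@@H:7]([CH:3]=[CH:9]3)[CH2:2]2)cc1`

Each of the two reactions drawn here, read from left to right, is a Diels-Alder reaction of a 2-pyrone with an alkene.

The single change between the two structures lies on C5 of the alkene. In the trimethylsiloxy member that carbon bears a trimethylsiloxy group, bound to C5 through its oxygen, with three methyl groups on silicon. In the 4-methylphenyl member it bears a benzene ring, joined directly to C5, with a methyl group at the ring position opposite that link. The other alkene carbon, C2, is a methylene end in both members. The partner is the same molecule in both: a six-membered ring of five carbons and one oxygen. Its carbonyl carbon is bound to the ring oxygen on one side and to C8 on the other. From C8 the ring runs on through C9 and C3 to C7, which closes it at the ring oxygen. These four carbons form the diene, drawn with double bonds at C8-C9 and C3-C7. In both members two bonds form, C8-C5 and C7-C2, and no bond breaks. C8-C9, C3-C7 and C5-C2 each drop to a single bond, and C9-C3 rises to a double bond. C5 gains a bond, so the changed group stands directly on a reacting atom. Each product is a bridged bicycle with C8 and C7 as bridgeheads. Three bridges link them: the carbonyl carbon with the ring oxygen, the alkene C9-C3, and the saturated pair C5-C2, where the changed group remains on C5, bonded to C8.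

All barriers here come from one level, B3LYP-D3(BJ)/def2-SVP, in the gas phase; both members' barriers are counted from the separated molecules; two barriers that lie 1.0 kcal/mol or less apart count as too close to call; no structure is optimised anew for the other kind of energy: geometries and harmonic frequencies are those of B3LYP-D3(BJ)/def2-SVP; a free energy here means 298.15 K and an ideal gas at 1 atm for every molecule; the free energy, unlike the electronic energy, counts that two separate molecules give up free motion to reach one saddle point.

The trimethylsiloxy member comes to a barrier of 14.1 kcal/mol in electronic energy, the 4-methylphenyl member to one of 13.3 kcal/mol; at 0.8 kcal/mol apart the two are too close to call.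

For the trimethylsiloxy member the barrier in free energy is 29.3 kcal/mol, for the 4-methylphenyl member it is 28.2 kcal/mol; between the two lies a gap of 1.1 kcal/mol, the 4-methylphenyl member being the lower.

Between electronic energy and free energy the two barriers move by +15.2 kcal/mol (the trimethylsiloxy member) and +14.9 kcal/mol (the 4-methylphenyl member); the gap, the 4-methylphenyl member's barrier less the trimethylsiloxy member's, goes from -0.8 kcal/mol to -1.1 kcal/mol: a move of 0.3 kcal/mol.

Among 178 counted pairs that 125 reactions of the class form, 15.0 kcal/mol is the median size of a barrier's move and 0.4 kcal/mol that of a gap's; eight of ten gaps move by 0.7 kcal/mol or less; where the gap is called in electronic energy, in 128 pairs, the order holds in free energy in 116, turns in 1 and is too close to call in 11; this pair is among those counted.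

When a further pair of the class is taken up, the gap in free energy is usually found within 0.7 kcal/mol of the gap in electronic energy; against a gap's 0.4 kcal/mol, a barrier's own median move is 15.0 kcal/mol: twice as much or more; these numbers are on the change of the kind of energy alone, not on how true the harmonic treatment is.

For this pair the gap's move is 0.3 kcal/mol: within the 0.7 kcal/mol that covers eight cases of ten; too close to call in electronic energy, the pair's order is called in free energy: the 4-methylphenyl member has the lower barrier.

How often such an estimate holds was counted on some computed cases of the class; for further cases it may hold less often.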